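In `O=C(c1cccc([C:6]#[N+:3][S-:8])c1)C(F)(F)F.Cl[C:5]#[CH:4]>>O=C(c1cccc(-[c:6]2[n:3][s:8][cH:4][c:5]2Cl)c1)C(F)(F)F`, C6 carries a benzene ring and is joined by a triple bond to N3, which bears the positive formal charge and is bonded to S8, which bears the negative one. Chlorine sits on C5 and hydrogen on C4, the two ends of the triple bond in the second molecule.

The step drawn here, read from left to right, is a 1,3-dipolar cycloaddition of a nitrile sulfide to an alkyne.

What is each molecule? The first is an aryl nitrile sulfide: its benzene ring bears, meta to C6, a ketone carbonyl whose other substituent is a trifluoromethyl group. The second is chloroacetylene.

Which bonds are new? Two bonds form: C6-C5 joins the chlorine-bearing alkyne carbon to the carbon end of the nitrile sulfide, and S8-C4 joins the hydrogen-bearing alkyne carbon to its sulfur end.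

What becomes of the two triple bonds? C6-N3 and C5-C4, each drawn as a triple bond in the reactants, stand in the product as bonds of a ring. The product carries no formal charge on N3 or on S8.

What ring is drawn? The product holds a five-membered ring of three carbons, one nitrogen and one sulfur. Its atoms run in the order C6, N3, S8, C4, C5.

Each barrier stands above the separated molecules; the barriers told here are electronic energies, all at B3LYP-D3(BJ)/def2-SVP; nothing was optimised in a solvent model: the gas-phase geometries are kept, and the energy in such a model is computed on them as they are. In the gas phase this step's barrier is 7.6 kcal/mol; in a conductor-like polarizable continuum model of toluene it is 8.8 kcal/mol; the shift with the change of medium is +1.2 kcal/mol. In the class as counted, 413 steps, a median shift of +1.3 kcal/mol is found, and a span of +1.0 kcal/mol to +2.0 kcal/mol for eight of ten; this step belongs to those counted and lies within that span. If a further step of this class is in question, add 1.3 kcal/mol to the value in the gas phase, and the result estimates that step's barrier in the conductor-like model of toluene, the margin being 0.7 kcal/mol, the farthest that the span runs from its median; the margin is as wide as the shift scatters in the class and says nothing of a model's accuracy; the margin of this class is larger than half of its median shift (0.7 kcal/mol against 1.3 kcal/mol): in eight of ten counted steps the barrier shifts the same way, by +1.0 kcal/mol at one end and +2.0 kcal/mol at the other. Carried out on this step, the rule gives 7.6 kcal/mol plus 1.3 kcal/mol, that is 8.9 kcal/mol, beside 8.8 kcal/mol computed in the conductor-like model of toluene, and that leaves 0.1 kcal/mol, inside the margin; the barrier in the gas phase, left as it is, lies 1.2 kcal/mol from the value computed in the conductor-like model of toluene.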